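The bonds to be made and changed in `CC(=O)[C:7]#[N+:2][O-:9].Fc1ccc([C:3]#[CH:5])cc1>>CC(=O)[c:7]1[n:2][o:9][c:3](-c2ccc(F)cc2)[cH:5]1` are five: C7-C5 and O9-C3 have to form, while N2-O9, C7-N2 and C5-C3 remain bonds between the same atoms, and none of those three breaks. As drawn, from left to right, this step is a 1,3-dipolar cycloaddition of a nitrile oxide to an alkyne.

The nitrile oxide is a linear-drawn chain of three atoms, C7, N2 and O9. C7 is triply bonded to N2, and O9 is singly bonded to N2. N2 carries the formal positive charge and O9 the formal negative charge. C7 bears one further substituent, an acetyl group, attached through its carbonyl carbon; none of the bonds inside that group changes. The alkyne is terminal. C3 and C5 are joined by a triple bond, C3 bears a para-fluorophenyl ring, and C5 bears a hydrogen. The fluorine stands on the ring carbon opposite the one attached to C3, and the bonds of this ring also stay as drawn.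

The two ends of the nitrile oxide, C7 and O9, are the atoms that take up the two alkyne carbons. The pairing as drawn is specific: C7 joins C5, the hydrogen-bearing carbon, and O9 joins C3, the aryl-bearing carbon.

What is new in the product is a five-membered isoxazole ring, closed by C7-C5 and O9-C3. C7-N2 and C5-C3 are now its double bonds in a Kekulé drawing, N2-O9 is drawn as a single bond, and N2 and O9 carry no formal charge. C7 now bears the acetyl group on the ring, and C3 bears the para-fluorophenyl ring beside O9.

Counted from the separated molecules; in this class two molecules meet at the saddle point; all at B3LYP-D3(BJ)/def2-SVP in the gas phase, the geometries and harmonic frequencies too. Zero-point energy is what a molecule's vibrations keep at absolute zero; a barrier takes in its change from starting point to saddle point. This reaction's barrier: 4.3 kcal/mol in electronic energy, 4.5 kcal/mol with zero-point energy; the correction is +0.2 kcal/mol. Four in five of 118 counted reactions of the class show a correction from +0.3 kcal/mol to +1.0 kcal/mol, median +0.6 kcal/mol. What to try on a further reaction of the class: add 0.6 kcal/mol, allow a margin of 0.4 kcal/mol; at least four cases in five stayed inside that. Here: 4.9 kcal/mol by the sum, 4.5 kcal/mol by the calculation: 0.4 kcal/mol apart, inside the margin.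

How often such an estimate holds was counted on some computed cases of the class; for further cases it may hold less often.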